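Exam question: follow the step `C[Si](C)(C)[C@@H:2]1[C:3](=O)[CH:9]=[C:1]1OC(F)(F)F>>C[Si](C)(C)/[CH:2]=[C:1](\OC(F)(F)F)[CH:9]=[C:3]=O` from its reactant end to its product end, and say where its transition state lies and how high its barrier is.

Answer. The reactant end of the path holds `C[Si](C)(C)[C@@H:2]1[C:3](=O)[CH:9]=[C:1]1OC(F)(F)F`. The molecule contains a four-membered ring. The ring atoms are C1, C2, C3 and C9. C3 carries the carbonyl oxygen. C2 carries a hydrogen and the trimethylsilyl group, and it is the one stereocentre of the drawing. C1 carries the trifluoromethoxy group and is doubly bonded to C9, which carries the remaining ring hydrogen.

As drawn, from left to right, this step is an electrocyclic ring opening of a cyclobutenone to a vinylketene.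

The product end holds `C[Si](C)(C)/[CH:2]=[C:1](\OC(F)(F)F)[CH:9]=[C:3]=O`, an open chain with no ring left. Reading the two drawings side by side gives the changes. C3-C2 breaks. C3-C9 rises to a double bond, and C1-C2 rises to a double bond. C9-C1 drops to a single bond. C3 thus ends up with double bonds to its oxygen and to C9, while C1 and C2 now share the carbon-carbon double bond that bears the trifluoromethoxy group at one end and the trimethylsilyl group at the other. The carbonyl oxygen stays on C3, and both substituents stay on their carbons.

Three things are open. How high is the barrier to breaking the ring? Where on the path does the transition state lie? How many stages does the path have? These are for the calculation to answer.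

Unless something else is named, an energy here is an electronic energy at B3LYP-D3(BJ)/def2-SVP in the gas phase, and a barrier is counted from the minimum at the reactant end of the path. Charges are IAO charges and bond orders are Wiberg bond orders in the IAO basis.

The bond to watch along the climb is C3-C2, the ring bond that breaks. In the calculation, 24% into the stretch of the path in which the bonds change, the electronic energy at B3LYP-D3(BJ)/def2-SVP in the gas phase stands at 13.4 kcal/mol above the minimum at the reactant end of the path; C3-C2 is 1.77 Å long (bond order 0.78).

The next thing to look at is where this bond stands in its change. At what point of the path does it reach the middle of that change? C3-C2 is half changed at 55% of the stretch of the path in which the bonds change.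

Then comes the top of the climb, the transition state. Where does it stand? The transition state comes at 59% of that stretch. Judged by how far the bond changes have come, the transition state is central.

How high is it? The climb to this transition state comes out as a barrier in electronic energy above the minimum at the reactant end of the path at B3LYP-D3(BJ)/def2-SVP in the gas phase that comes to 21.8 kcal/mol. Beside it stands a barrier in electronic energy above the minimum at the reactant end of the path at ωB97M-V/def2-TZVP//B3LYP-D3(BJ)/def2-SVP in the gas phase that comes to 25.1 kcal/mol.

And how many stages are there? The path has a single stage.

The path continues beyond the transition state, and the pair of atoms to look at remains C3 and C2. 100% into the stretch of the path in which the bonds change, the electronic energy at B3LYP-D3(BJ)/def2-SVP in the gas phase stands at 12.8 kcal/mol above the minimum at the reactant end of the path; C3-C2 is 2.52 Å long (bond order 0.10).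

At 100% of that stretch the path is not yet at its end: the energy there lies 14.3 kcal/mol above the minimum at the product end of the path. The step comes out with a -1.5 kcal/mol reaction energy in electronic energy between the minima at the two ends of the path at B3LYP-D3(BJ)/def2-SVP in the gas phase.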